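Question: follow the rearrangement `CC(C)=[N+:7]([O-:9])[C@@H:1](C)O>>CC(C)=[N:7][O:9][CH:1](C)O` along its computed path and say where the transition state lies, in which order the bonds change and how high the barrier is.

Two bonds are at stake. C1-N7 breaks, and C1-O9 forms. In the reactant `CC(C)=[N+:7]([O-:9])[C@@H:1](C)O` the carbon C1 carries a methyl group, a hydroxyl group and a hydrogen, and it is bonded to N7. N7 has a formal positive charge; it is doubly bonded to the carbon that bears two methyl groups and singly bonded to O9, which has a formal negative charge. In the product `CC(C)=[N:7][O:9][CH:1](C)O` the same carbon C1, with the same three substituents, is bonded to O9, and neither N7 nor O9 has a formal charge. The bond between N7 and O9 is drawn single on both sides, and the double bond from N7 to the dimethyl carbon is drawn double on both sides. C1 therefore moves from one atom to its direct neighbour, and the three atoms C1, N7 and O9 are the whole scene of the reaction.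

Three things are open. Where on the path is the transition state? Does one of the two bonds change ahead of the other? How high is the barrier?

Two conventions are needed for what comes next. For the bonds, bond orders are Wiberg bond orders in the IAO basis and charges are IAO charges. For the energies, what follows is electronic energy at B3LYP-D3(BJ)/def2-SVP in the gas phase wherever nothing else is named, with each barrier counted from the minimum at the reactant end of the path.

The walk starts at the reactant end of the stretch, and the things to look at there are the two distances from C1, one to N7 and one to O9. The calculation finds that at 1% of the stretch of the path in which the bonds change the electronic energy at B3LYP-D3(BJ)/def2-SVP in the gas phase is 18.3 kcal/mol above the minimum at the reactant end of the path, with C1-O9 at 2.28 Å (bond order 0.08), C1-N7 at 1.63 Å (0.79).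

The next place to look is the middle of the stretch, again with both distances from C1 and both bond orders side by side. In the optimised path, at 50% of that stretch the energy is 55.3 kcal/mol, with C1-O9 at 2.15 Å (bond order 0.28), C1-N7 at 2.13 Å (0.20).

Where is the top of the path relative to this point? In the calculation the transition state lies at 47% of the stretch of the path in which the bonds change. As to its character, judged by how far the bond changes have come, the transition state is central.

Now the order of the two changes. Each bond has a place on the path that marks the midpoint of its own change, and these two places can be set next to each other. For the bond that is given up, C1-N7 reaches half of its change at 41% of the stretch of the path in which the bonds change. For the new bond, C1-O9 reaches half of its change at 61% of that stretch. The computed sequence is stated directly: along the path C1-O9 lags behind C1-N7.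

What remains is the height of the climb. The top of the path corresponds to a barrier of 55.7 kcal/mol in electronic energy above the minimum at the reactant end of the path at B3LYP-D3(BJ)/def2-SVP in the gas phase. A single-point energy on the same geometries gives a barrier of 55.6 kcal/mol in electronic energy above the minimum at the reactant end of the path at ωB97M-V/def2-TZVP//B3LYP-D3(BJ)/def2-SVP in the gas phase.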